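`C[CH2:1]C.N[C:10](=[C:3]=[O:6])[CH:2]=[O:7]`

Bonds first. C1-C3 has to form, O7-H1 has to form, and C1-H1 has to break. In `C[CH2:1]C`, H1 is bonded to the central carbon C1. In `N[C:10](=[C:3]=[O:6])[CH:2]=[O:7]`, C3 is bonded to C10 and O6, and O7 is bonded to C2. So H1 moves from C1 to O7, and C1 attaches to C3. The drawn double bonds have to shift as well: C2-O7 drops to a single bond, C10-C2 rises to a double bond, and C3-C10 drops to a single bond. That leads to `C[CH:1](C)[C:3](=[O:6])/[C:10](N)=[CH:2]\[OH:7]`, where C3 carries C1 and O7 carries the former H1.

This is one reaction step with one saddle point. I take the saddle point and the minima on both sides as optimised at B3LYP-D3(BJ)/def2-SVP. At the saddle point, six of the seven named atoms form a ring: C1, C3, C10, C2, O7 and H1. O6 lies outside it. Every other level is a single point on those geometries.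

How high is this saddle point? And how far does that number differ from level to level?

What follows is electronic energy at B3LYP-D3(BJ)/def2-SVP in the gas phase wherever nothing else is named, with each barrier counted from the separated molecules. I begin with the geometry's own level, which gives a barrier of 33.5 kcal/mol in electronic energy above the separated molecules at B3LYP-D3(BJ)/def2-SVP in the gas phase.

Now the single points. I keep the basis set and take the dispersion term away. That single point has a barrier of 39.7 kcal/mol in electronic energy above the separated molecules at B3LYP/def2-SVP//B3LYP-D3(BJ)/def2-SVP in the gas phase.

Next I change both the method and the basis set. This single point has a barrier of 39.8 kcal/mol in electronic energy above the separated molecules at M06-2X/def2-TZVP//B3LYP-D3(BJ)/def2-SVP in the gas phase.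

I keep that second basis set and change the method once more. The remaining single point has a barrier of 40.1 kcal/mol in electronic energy above the separated molecules at ωB97M-V/def2-TZVP//B3LYP-D3(BJ)/def2-SVP in the gas phase.

Now the shifts, in the same order, each measured from the geometry's own level. The dispersion term comes first: at B3LYP-D3(BJ)/def2-SVP, in electronic energy, the D3(BJ) dispersion term lowers the barrier, counted from the separated molecules, by 6.1 kcal/mol.

Then the two levels on the second basis set, one at a time. Going from B3LYP-D3(BJ)/def2-SVP to M06-2X/def2-TZVP//B3LYP-D3(BJ)/def2-SVP, in electronic energy in the gas phase, raises the barrier, counted from the separated molecules, by 6.2 kcal/mol. Going from B3LYP-D3(BJ)/def2-SVP to ωB97M-V/def2-TZVP//B3LYP-D3(BJ)/def2-SVP, in electronic energy in the gas phase, raises the barrier, counted from the separated molecules, by 6.6 kcal/mol.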